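`[H]/N=[CH:3]\[C:2](C(C)(C)O)=[CH:9]/[O:8]N`

Which bonds change in this step, and how far is its barrier corrected?

The ring of four atoms in which the bonds change at the saddle point, C2, C3, O8 and C9, belongs to the reaction `[H]/N=[CH:3]\[C:2](C(C)(C)O)=[CH:9]/[O:8]N>>CC(C)(O)[C:2]#[CH:9].[H]/N=[CH:3]\[O:8]N`. In this step a carbon-oxygen bond forms, a carbon-carbon bond breaks, a carbon-oxygen bond breaks and a carbon-carbon double bond becomes a triple bond; the steps of its class, steps that start from one molecule, taken from a public data set and computed anew, all share this pattern of bonds between the same elements. The class takes in which changing bonds share an atom and leaves out all else in a structure; in size the members go up to 10 non-hydrogen atoms.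

The reactant `[H]/N=[CH:3]\[C:2](C(C)(C)O)=[CH:9]/[O:8]N` is a single molecule with no ring as drawn. Its central atom is C2, one end of the C2-C9 double bond. C2 has three neighbours: C9, C3 and a carbon that bears two methyl groups and a hydroxyl group. C3 is an imine carbon: it bears one hydrogen and is double-bonded to a nitrogen that bears one hydrogen. C9 bears one hydrogen and O8, and O8 bears an amino group. The reacting atoms run as a chain from C3 through C2 and C9 to O8, and C3 and O8 are the two ends of that chain, unbonded in the reactant.

The new single bond is C3-O8, which forms between those two ends. C2-C3 breaks and C9-O8 breaks in the same step, and the one molecule gives two products. The alkyne `CC(C)(O)[C:2]#[CH:9]` has a triple bond between C2 and C9, with the carbon bearing the hydroxyl group on C2 and a hydrogen on C9. In the other product, `[H]/N=[CH:3]\[O:8]N`, C3 bears the imine nitrogen, its hydrogen and O8, and O8 keeps its amino group.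

In this class one molecule passes through the saddle point; its barriers here are measured from the minimum at the reactant end of the path, at B3LYP-D3(BJ)/def2-SVP, gas phase, on that level's own geometries and harmonic frequencies. At absolute zero the vibrations still hold energy, the zero-point energy; its change up to the saddle point corrects the electronic barrier. -3.7 kcal/mol: that is the correction of this step, whose barrier is 85.3 kcal/mol in electronic energy and 81.6 kcal/mol with zero-point energy. 78 steps of the class are counted: their median correction is -3.4 kcal/mol, and four of five run from -4.2 kcal/mol to -2.4 kcal/mol; this step's correction lies inside that range. For a further step of the class: its electronic barrier less 3.4 kcal/mol, margin 1.0 kcal/mol: enough in at least four of five counted steps. On this step the rule predicts 81.9 kcal/mol, the calculation finds 81.6 kcal/mol, 0.3 kcal/mol away, inside the margin.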